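What sits at the reacting atoms of `CCC=[C:1]=[O:5].CC(C)[C:6](C)=[C:2]=O>>CC/C=[C:1]1\[O:5][C:2](=O)[C@@:6]1(C)C(C)C`? In the first ketene, `CCC=[C:1]=[O:5]`, the central carbon is C1, double-bonded to O5, and the carbon next to it carries an ethyl group and a hydrogen. In the second ketene, `C[C:6](=[C:2]=O)C(C)C`, the central carbon is C2, which holds its own oxygen, and its neighbour C6 carries a methyl group and an isopropyl group.

The step drawn here, read from left to right, is a [2+2] cycloaddition of two ketenes to a 4-alkylidene beta-lactone (the diketene type).

What is the molecule on the product side? It is `CC/C=[C:1]1\[O:5][C:2](=O)[C@@:6]1(C)C(C)C`, which holds a four-membered ring. That ring runs from C1 through O5, C2 and C6 back to C1.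

Which bonds are new? C6-C1 forms, joining the two ketenes through carbon. C2-O5 forms, joining the central carbon of the second ketene to the oxygen of the first.

Which bonds are gone? What is lost is the second bond of two double bonds: C6-C2 drops to a single bond, and C1-O5 drops to a single bond.

What do the ring atoms carry in the product? O5 is the ring oxygen, and C2 is a carbonyl carbon. C6 is drawn as a stereocentre. C1 stands double-bonded to a carbon outside the ring, and that double bond is drawn with a defined configuration.

Only the level of the energy changes: the geometries are those of B3LYP-D3(BJ)/def2-SVP; by reaction energy is meant the difference between the separate, relaxed molecules of the two sides; electronic energies in the gas phase are used throughout. This step's reaction energy reads -32.2 kcal/mol at M06-2X/def2-TZVP and -34.8 kcal/mol at ωB97M-V/def2-TZVP: a shift of -2.6 kcal/mol. Among the 134 steps counted for this class, the shift has its median at -1.9 kcal/mol; -2.5 kcal/mol to -1.3 kcal/mol holds eight of ten; this step, one of those counted, lies under that span. For a further step in this class, its reaction energy at M06-2X/def2-TZVP less 1.9 kcal/mol stands for the one at ωB97M-V/def2-TZVP; the margin is 0.6 kcal/mol, as far as that span reaches from the median; the margin is on the shift between the two levels alone, not on how accurate either level is. Applied to this step, the rule turns -32.2 kcal/mol into -34.1 kcal/mol (less 1.9 kcal/mol), where ωB97M-V/def2-TZVP gives -34.8 kcal/mol, a gap of 0.7 kcal/mol, outside the margin.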